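`CC(C)(C)O[C:2](C)(C)[C:1](=O)[N:7]=[N+:8]=[N-:9]>>CC(C)(C)O[C:2](C)(C)[N:7]=[C:1]=O.[N:8]#[N:9]`

`C[C:2](C)(C(=O)C(F)(F)F)[C:1](=O)[N:7]=[N+:8]=[N-:9]>>C[C:2](C)(C(=O)C(F)(F)F)[N:7]=[C:1]=O.[N:8]#[N:9]`

One class holds both reactions shown: taken from left to right as drawn, either one is a Curtius rearrangement.

Both reactions start from a single molecule, an acyl azide, and end in two: an isocyanate and dinitrogen. On each left-hand side, C2 carries two methyl groups and is bonded to the carbonyl carbon C1, and C1 bears the azide chain N7, N8 and N9, with a positive formal charge on N8 and a negative one on N9. Each right-hand side holds the chain of C2, N7, C1 and the carbonyl oxygen, and a separate uncharged molecule of N8 and N9. The tert-butoxy member and the trifluoroacetyl member share the same bond changes. C2-N7 forms, while C2-C1 and N7-N8 break. C1-N7 rises to a double bond, and N8-N9 rises to a triple bond. The one changed group is the substituent on C2. In the tert-butoxy member it is a tert-butoxy group, attached to C2 through its oxygen; in the trifluoroacetyl member it is a trifluoroacetyl group, attached to C2 through its carbonyl carbon. On both sides of each reaction the group stands on C2, an atom whose bonds change. The left-hand side places it one bond from C1, the right-hand side one bond from N7, and the group's own atoms lie outside the bonds that change.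

Two reaction energies within 1.0 kcal/mol of each other are too close to call; otherwise the more negative one is named as the lower; the reaction energies compared are electronic ones, for the gas phase; both reaction energies are defined alike: the difference between the separate, relaxed molecules of the two sides, with the left-hand side subtracted; reactants and products keep the structures optimised at B3LYP-D3(BJ)/def2-SVP, at whichever level their energy is computed.

Taken at M06-2X/def2-TZVP, the reaction energy is -58.1 kcal/mol in the tert-butoxy member's case and -53.2 kcal/mol in the trifluoroacetyl member's; the two differ by 4.9 kcal/mol, with the tert-butoxy member the lower.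

At ωB97M-V/def2-TZVP, -58.8 kcal/mol is computed as the reaction energy of the tert-butoxy member, -53.8 kcal/mol as that of the trifluoroacetyl member; the difference comes to 5.0 kcal/mol, and the lower value belongs to the tert-butoxy member.

Run the trifluoroacetyl member's reaction forwards and the tert-butoxy member's backwards, on paper: the energy of that exchange is the trifluoroacetyl member's reaction energy less the tert-butoxy member's.

The tert-butoxy member's reaction energy shifts by -0.7 kcal/mol between M06-2X/def2-TZVP and ωB97M-V/def2-TZVP; the trifluoroacetyl member's shifts by -0.6 kcal/mol; the difference between the two changes by 0.1 kcal/mol, from +4.9 kcal/mol to +5.0 kcal/mol.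

The count for this class covers 297 pairs built from 203 reactions: signs aside, the median is 0.2 kcal/mol for a reaction energy's shift and 0.1 kcal/mol for a difference's change, and 0.3 kcal/mol bounds the change in eight pairs out of ten; for the 143 pairs that can be ranked at M06-2X/def2-TZVP, the ranking at ωB97M-V/def2-TZVP is the same in 138, reversed in none and too close to call in 5; this pair was itself counted for the class.

For one more pair from the class, the difference at M06-2X/def2-TZVP serves as the estimate at ωB97M-V/def2-TZVP, to within 0.3 kcal/mol eight times out of ten; the lower member stays the lower in 138 of 143 pairs that can be ranked; a difference changes by 0.1 kcal/mol in the median, a reaction energy on its own shifts by 0.2 kcal/mol: at least twice as much; the counts compare one setting with the other and give no verdict on either level.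

Carried over unchanged, this pair's difference would be off by 0.1 kcal/mol, within the 0.3 kcal/mol allowed; the tert-butoxy member stays the lower member, at M06-2X/def2-TZVP and at ωB97M-V/def2-TZVP.

How often such an estimate holds was counted on some computed cases of the class; for further cases it may hold less often.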